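`COc1cccc(C(C)(C)[S@@H+:9][SiH2-:4])c1`

Note to self, start with the drawing. The reacting atoms are S9, Si4 and H9. S9 sits on a tertiary carbon that carries two methyl groups and a benzene ring, and the ring has a methoxy group meta to that carbon. The step as drawn: `COc1cccc(C(C)(C)[S@@H+:9][SiH2-:4])c1>>COc1cccc(C(C)(C)[S:9][SiH3:4])c1`. As drawn, from left to right, this step is a shift of a hydrogen from sulfur to silicon in the Lewis adduct of a silylene with a single thiol molecule, the second half of the insertion into the S-H bond, computed in the gas phase. On the left stands one molecule, the adduct, drawn with a formal plus charge on S9 and a formal minus charge on Si4. H9 is on sulfur there, and Si4 carries two other hydrogens, with no carbon group on silicon. S9 has three different groups on it, and the labelled reactant carries a stereo mark at that atom. On the right stands one molecule as well, with no formal charge anywhere and no stereo mark at S9. Sulfur has two bonds in this product and Si4 has four, which makes the silicon end a silyl group with three hydrogens, the former H9 among them. Si4-H9 is the new bond on the product side. S9-H9 is lost. The geometries, the harmonic frequencies and the energies all come from one level, B3LYP-D3(BJ)/def2-SVP in the gas phase; each reaction energy is the difference between the reactant and the product, each at its lowest located minimum: what the product side has, less what the reactant side has; the class is one in which one molecule becomes another. The correction of this step is +0.9 kcal/mol: its reaction energy is -42.2 kcal/mol in electronic energy and -41.3 kcal/mol with zero-point energy. Zero-point energy is what vibrations hold even at absolute zero, and the correction is its change from the reactant side to the product side; no molecule is gained or lost here, so the correction reflects stiffer or softer vibrations, not more or fewer of them. Whatever the class, over 17,607 computed steps in which one molecule becomes another, the largest with 26 non-hydrogen atoms, the median of the corrections is 0.0 kcal/mol and four in five fall between -0.9 kcal/mol and +1.9 kcal/mol; so the rule by the count of molecules reads, for a step of no known class: its electronic reaction energy unchanged, with 1.9 kcal/mol as the margin. The 141 steps counted for this class have their median correction at +0.8 kcal/mol, and four in five of the corrections lie between +0.7 kcal/mol and +1.0 kcal/mol; the step told here stands inside that range. With the class known, add 0.8 kcal/mol to a further step's electronic reaction energy to get the one with zero-point energy, with a margin of 0.2 kcal/mol, and at least four in five of the counted corrections lie that near the median; a margin here is on the correction alone, not on the reaction energy's own accuracy. This step by the count of molecules: -42.2 kcal/mol unchanged, against -41.3 kcal/mol from the calculation, a gap of 0.9 kcal/mol, inside the count's margin of 1.9 kcal/mol. The class's rule on this step: -42.2 kcal/mol plus 0.8 kcal/mol gives -41.4 kcal/mol, which lies 0.1 kcal/mol from the computed -41.3 kcal/mol, inside the class's margin of 0.2 kcal/mol; the nearer estimate is the class's.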